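The forecaster saw `CC(C)[C:6]#[N+:4][O-:8].C1CC1[C:5]#[CH:3]>>CC(C)[c:6]1[n:4][o:8][cH:3][c:5]1C1CC1` and thought first of shape: both reacting units would have to bend from straight lines toward a ring. The step drawn here, read from left to right, is a 1,3-dipolar cycloaddition of a nitrile oxide to an alkyne. Partner A is `CC(C)[C:6]#[N+:4][O-:8]`, which bears N4, C6 and O8, and partner B is `[CH:3]#[C:5]C1CC1`, which bears C3 and C5. The isopropyl group stands on C6 and the cyclopropyl group on C5, while C3 carries a hydrogen. Two bonds form, C6-C5 and O8-C3, and they close a ring of C6, N4, O8, C3 and C5.

What does that placement mean for the climb? The forecaster reasoned that the two groups would meet at the new carbon-carbon contact and that this should push the barrier up. It thought that the internal alkyne carbon should be the less nucleophilic partner for C6, and that this should add to the barrier. The forecaster expected a climb above that of an addition free of such neighbours.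

How even should the two contacts be? The forecaster assumed that the carbon-carbon bond would normally run ahead of the carbon-oxygen bond. It reasoned that the two groups would hold that contact back and, mistakenly, that the electron density at the terminal carbon should draw the oxygen in (the oxygen is itself the electron-rich, nucleophilic end of a nitrile oxide). The two distances should then be nearly even, with the carbon-oxygen contact slightly the longer. And where on the path should the transition state sit? The forecaster judged that a strongly exergonic ring closure should place it early, with long forming bonds and both fragments close to linear.

Now the calculation. Is there a saddle point for this step? The optimised structure has a single imaginary frequency of 432i cm-1, and the path has a single stage. How do the two contacts divide the motion of that mode? C6-C5 makes up 63% of the stretching of the two forming bonds in the imaginary mode, and O8-C3 makes up 37% of the stretching of the two forming bonds in the imaginary mode.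

How long are the contacts at that point? The saddle point has C6-C5 measuring 2.23 Å at the transition state. The forecast of 2.25 Å for C6-C5 turned out 0.02 Å too long, which counts as a hit. The structure also has O8-C3 measuring 2.29 Å; the forecast of 2.30 Å for O8-C3 turned out 0.01 Å too long, which counts as a hit. The yardstick for these contacts is C6-C5 measuring 1.44 Å at the product end of the path, with O8-C3 measuring 1.34 Å.

Length alone leaves open how far the bonding has come, and that needs a measure: bond orders are Wiberg bond orders in the IAO basis and charges are IAO charges, at B3LYP-D3(BJ)/def2-SVP. The saddle point shows a bond order of 0.27 for C6-C5 at the transition state and a bond order of 0.22 for O8-C3. What of the bonds already drawn in the partners? The same structure shows a bond order of 1.40 for N4-O8, a bond order of 2.13 for C6-N4 and a bond order of 2.57 for C5-C3. Put as progress, C6-C5 has made 22% of its change in bond order, and O8-C3 has made 19% of its change in bond order. On average the two forming bonds stand at 20% of their change in bond order. The blind forecast that the transition state would be early holds: this is an early transition state. As for the balance between the two contacts, C6-C5 and O8-C3 are about equally far along at the transition state, with a synchronicity of 0.91 at the transition state.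

What does it cost to reach that geometry? The setting, unless another is named: free energy (low modes after Grimme, 1 M), ωB97M-V/def2-TZVP//B3LYP-D3(BJ)/def2-SVP, the gas phase, with a barrier measured from the complex of the two partners. The electronic distortion energy of partner B at B3LYP-D3(BJ)/def2-SVP in the gas phase, 7.1 kcal/mol, is smaller than that of partner A, 17.7 kcal/mol. Against that cost stands an electronic interaction energy of -13.1 kcal/mol between the two distorted partners at the transition state at B3LYP-D3(BJ)/def2-SVP in the gas phase. Does charge pass between the partners by then? The saddle point carries a net charge of 0.00 e on partner A at the transition state and a net charge of 0.00 e on partner B at the transition state. Which orbital pair lies closer? The calculation has a gap of 7.5 eV from the HOMO of partner B to the LUMO of partner A at B3LYP-D3(BJ)/def2-SVP, beside a gap of 7.7 eV from the HOMO of partner A to the LUMO of partner B at B3LYP-D3(BJ)/def2-SVP.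

What lies at the end of the path? Next comes a -70.7 kcal/mol reaction energy between the minima at the two ends of the path, in free energy (low modes after Grimme, 1 M) at ωB97M-V/def2-TZVP//B3LYP-D3(BJ)/def2-SVP in the gas phase. And how high is the climb? One set of structures, the saddle point and the minima on both sides as optimised at B3LYP-D3(BJ)/def2-SVP, gives a barrier in free energy (low modes after Grimme, 1 M) above the complex of the two partners in the gas phase of 19.5 kcal/mol at B3LYP-D3(BJ)/def2-SVP, 24.0 kcal/mol at M06-2X/6-311+G(d,p), 25.2 kcal/mol at M06-2X/def2-TZVP, 20.1 kcal/mol at PBE0-D3(BJ)/def2-TZVP and 22.2 kcal/mol at ωB97M-V/def2-TZVP. The blind forecast of 25.0 kcal/mol for the barrier in free energy (low modes after Grimme, 1 M) above the complex of the two partners at ωB97M-V/def2-TZVP//B3LYP-D3(BJ)/def2-SVP in the gas phase turned out 2.8 kcal/mol too high.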